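`N#C[C:5]1=[C:7](C#N)[C@@H:2]2[CH2:8][CH2:11][C@H:6]1[CH:10]=[C:3]2c1ncco1`

C2-C8 and C6-C11 are the bonds to look at in `N#C[C:5]1=[C:7](C#N)[C@@H:2]2[CH2:8][CH2:11][C@H:6]1[CH:10]=[C:3]2c1ncco1>>N#C[c:5]1[c:7](C#N)[cH:2][c:3](-c2ncco2)[cH:10][cH:6]1.[CH2:8]=[CH2:11]`. As drawn, from left to right, this step is a retro-Diels-Alder loss of an alkene from a bicyclooctadiene to an arene.

The left side is one molecule, `N#C[C:7]1=[C:5](C#N)[C@@H:6]2[CH:10]=[C:3](c3ncco3)[C@H:2]1[CH2:8][CH2:11]2`, a bicyclic diene with C2 and C6 as its bridgeheads; three two-carbon bridges join them, made up of C7 and C5, of C3 and C10, and of the methylene carbons C8 and C11. The right side is two molecules. `N#Cc1ccc(-c2ncco2)cc1C#N` is a benzene ring with two cyano groups on neighbouring carbons and an oxazole ring on a third carbon, and `C=C` is ethene.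

C2-C8 and C6-C11, both single bonds in the reactant, break. No bond on the product side joins two atoms that were apart in the reactant: every bond there links atoms already bonded. C11-C8 rises to a double bond, and this pair of carbons leaves as ethene. C2-C7, C2-C3, C5-C6 and C6-C10 gain double-bond character as bonds of the new benzene ring. C7-C5 and C10-C3, drawn double in the reactant, become ring bonds of that benzene.

C2 and C6 each carry one hydrogen and each is a stereocentre in the reactant; neither is a stereocentre in the product. Beside C2 stand C3, with the oxazole ring, and C7, with a cyano group. Beside C6 stand C10, with a hydrogen, and C5, with a cyano group.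

A single level serves throughout, B3LYP-D3(BJ)/def2-SVP in the gas phase, for geometries and harmonic frequencies too; in this class one molecule becomes two; both reaction energies are taken between the separate, relaxed molecules of the two sides, the reactant side's energy being taken off the product side's; free energies are for ideal gases at 298.15 K, each species at 1 atm. The electronic reaction energy of this step, 5.1 kcal/mol, becomes -11.6 kcal/mol in free energy: the correction amounts to -16.7 kcal/mol. The entropy term alone comes to -13.3 kcal/mol: two molecules move and turn freely where one did, and what was vibration is now free motion; the rest of the correction, -3.4 kcal/mol, is zero-point energy and thermal enthalpy. Class aside, over 8,144 computed steps in which one molecule becomes two, none larger than 24 non-hydrogen atoms, the median of the corrections is -15.1 kcal/mol and four in five fall between -17.1 kcal/mol and -13.3 kcal/mol; a step of an unknown class can go by this: take 15.1 kcal/mol off its electronic reaction energy, give or take 2.0 kcal/mol. That margin comes from the steps counted, most of which lose a small molecule, and does not hold for every class: many steps that split a molecule take off about 18 kcal/mol. Narrowed to this class (149 counted steps) the median correction is -16.5 kcal/mol and four in five fall between -17.0 kcal/mol and -15.8 kcal/mol; this step lies inside that range. The class's rule gives a further step's reaction energy in free energy as its electronic reaction energy less 16.5 kcal/mol, give or take 0.7 kcal/mol, that range's farthest reach from its median; it is the correction's spread that the margin measures: how accurate the reaction energy is at this level is another matter. For this step the coarser estimate is -10.0 kcal/mol, the computed value -11.6 kcal/mol: 1.6 kcal/mol away, inside the coarser rule's margin of 2.0 kcal/mol. The class's rule on this step: 5.1 kcal/mol less 16.5 kcal/mol gives -11.4 kcal/mol, 0.2 kcal/mol from the computed -11.6 kcal/mol, inside the class's margin of 0.7 kcal/mol; of the two the class's rule lands nearer.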